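Two groups mark the reacting carbons in `N#C[C@H:7]1[C:5](=O)[CH:3]=[C:9]1c1ccccc1F>>N#C/[CH:7]=[C:9](\c1ccccc1F)[CH:3]=[C:5]=O`: a cyano group on C7 and an ortho-fluorophenyl group on C9. The step drawn here, read from left to right, is an electrocyclic ring opening of a cyclobutenone to a vinylketene. The reactant, `N#C[C@H:7]1[C:5](=O)[CH:3]=[C:9]1c1ccccc1F`, holds a four-membered ring of carbon atoms, with a ketone carbonyl as one ring member and one carbon-carbon double bond in the ring. The product, `N#C/[CH:7]=[C:9](/[CH:3]=[C:5]=O)c1ccccc1F`, is an open chain that ends in a ketene. C5 is the carbonyl carbon of the ring, and C7 is the one stereocentre drawn in the reactant. C5-C7 is the one bond that breaks, and the four ring carbons become a chain with C7 at one end and C5 at the other. No bond joins two atoms that were unbonded on the reactant side; the other changes are changes of order along the carbon skeleton. C3-C9, the ring double bond, drops to a single bond. C9-C7 rises to a double bond, and C7 ceases to be a stereocentre. On this new double bond the drawing places the cyano group and the fluorophenyl group on the same side. C5-C3 rises to a double bond, which makes C5 the central carbon of the ketene. Geometries, harmonic frequencies and energies are all computed at B3LYP-D3(BJ)/def2-SVP in the gas phase; each reaction energy is the difference between the minima at the two ends of the path: what the product side has, less what the reactant side has; in this class one molecule becomes another. In electronic energy the reaction energy is -2.2 kcal/mol, with zero-point energy -3.3 kcal/mol: this step's correction comes to -1.1 kcal/mol. Every vibration keeps some energy even at absolute zero, its zero-point energy; the number of molecules stays the same, so no free motion is traded for vibration: the correction comes from vibrations that have grown stiffer or softer. Leaving the class aside and counting all 550 computed steps in which one molecule becomes another, none larger than 23 non-hydrogen atoms, +0.3 kcal/mol is the median correction, and from -1.0 kcal/mol to +2.1 kcal/mol lie four in five; without a class to go by, the estimate is the electronic reaction energy itself, give or take 1.8 kcal/mol. -0.9 kcal/mol is the median correction of 127 counted steps of this one class; four in five of them lie from -1.3 kcal/mol to -0.5 kcal/mol; this step lies inside that range. The reaction energy with zero-point energy of a further step of this class is estimated by its electronic reaction energy less 0.9 kcal/mol, the margin being 0.4 kcal/mol (how far that range reaches from its median); both margins are on the correction between the two kinds of energy, neither on the level's own error. Here the rule by the count of molecules leaves -2.2 kcal/mol as it stands, and the calculation gives -3.3 kcal/mol: a gap of 1.1 kcal/mol, inside that rule's margin of 1.8 kcal/mol. The class's rule on this step: -2.2 kcal/mol less 0.9 kcal/mol gives -3.1 kcal/mol, 0.2 kcal/mol from the computed -3.3 kcal/mol, inside the class's margin of 0.4 kcal/mol; of the two the class's rule lands nearer.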